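`Cc1ccc(C[S@+]([O-])c2nc3c([C:4](C)=[O:2])scc3[nH]2)nc1.[RuH2:6]<-1<-2(<-[P](C(C)C)(CC[NH:3]2CC[P]1(C(C)C)C(C)C)C(C)C)<-[C-]#[O+]`

We start with the groups on the metal: Ru6 holds two hydrides, one of them named H6, and N3 carries H3. We put the step on the board:

`Cc1ccc(C[S@+]([O-])c2nc3c([C:4](C)=[O:2])scc3[nH]2)nc1.[RuH2:6]<-1<-2(<-[P](C(C)C)(CC[NH:3]2CC[P]1(C(C)C)C(C)C)C(C)C)<-[C-]#[O+]>>Cc1ccc(C[S@+]([O-])c2nc3c([C@H:4](C)[O-:2])scc3[nH]2)nc1.[RuH+:6]<-1<-2(<-[C-]#[O+])<-[P](CC[NH:3]2CC[P]1(C(C)C)C(C)C)(C(C)C)C(C)C`

OrbMol v2 (a neural network potential) produced both geometries and energies. The ligands of Ru6 at the start include carbon monoxide and an amine pincer with two diisopropylphosphino arms. An arrow in the drawing is a bond whose two electrons come from the ligand. The partner is a methyl ketone, with C4 bonded to O2, on a fused ring system that carries a sulfinyl group with a methylpyridine at its end. The two molecules lie together as a single complex at the start. As drawn, C4-H6 forms while Ru6-H6 breaks. What happens here is the shift of a hydride from a pincer complex of ruthenium to a carbonyl group, as far as the ion pair. We keep both the donor and the acceptor in view as we go.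

The forecaster had the drawing, the kind of step, the method and a note on the starting form, but no number. The forecaster reasoned that H6 was strongly hydridic, with the phosphine arms and the amine pushing density onto Ru6 and only carbon monoxide withdrawing any. It judged the ketone somewhat electron-poor and took outer-sphere delivery to C4 to be easy, even though ring conjugation was lost on attack. It expected H3 to stay on N3 and to reach O2 as charge built, and it named this contact the main stabilisation of the saddle point and the product. It reasoned that separating charge in the gas phase was costly, yet that the tightly held ion pair, with an open site on the cation, kept the end only modestly above the start. It placed the barrier only a little above that, judging the transfer nearly thermoneutral and short on reorganisation. Because the step ran slightly uphill, it expected a mid-to-late saddle point, with C4-H6 still long and Ru6-H6 stretched only modestly.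

Now we turn to the calculation. OrbMol v2 was fitted to ωB97M-V/def2-TZVPD, and a small network trained at this level on similar steps corrected its electronic energies. Zero-point energy is missing from the electronic energies, while a hydrogen moves in this step. Gas-phase electronic energy is meant, counted from the starting minimum. The step takes a climb of 9.4 kcal/mol to the saddle point. The barrier is counted from one conformer and arrangement of the partners, and a lower one is not ruled out. The forecast of 10.0 kcal/mol for the barrier ended up 0.6 kcal/mol too high. The end lies 5.4 kcal/mol above the start. The guess of 6.0 kcal/mol for the end minus the start was 0.6 kcal/mol too high.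

Bond lengths at the start and the end are left out, as too few were checked. How far has H6 travelled? At the transition state C4-H6 measures 1.58 Å. On C4-H6 in the transition state the forecaster said 1.60 Å, which is 0.02 Å too long. At the transition state Ru6-H6 reads 1.77 Å. For Ru6-H6 in the transition structure the forecast was 1.84 Å, 0.07 Å too long. The angle Ru6-H6-C4 measures 145° at the transition state. And what is H3 doing meanwhile? N3-H3 is 1.04 Å at the saddle, and O2···H3 comes to 1.76 Å at the transition state. The angle N3-H3-O2 measures 161° at the saddle. O2-C4 is 1.26 Å at the saddle. Ru6-N3 stands at 2.18 Å in the transition structure.

We leave the saddle point now and walk on down. At the end H3 is still on N3 and holds O2, and the two ions lie together as a pair. It is not drawn, but at the end H6 is still held by Ru6 as well. The remaining steps of the cycle were left out.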